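The bonds to make and break in `C[C:3]1(C)[S:7][CH:9]=[CH:4][CH:2]=[C:8]1Oc1ccccc1>>C[C:3](C)=[C:8](Oc1ccccc1)/[CH:2]=[CH:4]\[CH:9]=[S:7]` amount to one: S7-C3 breaks, and none forms. The reactant is a six-membered ring of one sulfur atom and five carbon atoms, with two carbon-carbon double bonds joined through a single bond. The sulfur, S7, carries no group of its own and has C3 and C9 as its two neighbours. C3 is the saturated ring carbon and bears two methyl groups. Its neighbour in the ring, C8, bears a phenoxy group, attached through oxygen, and stands in a drawn double bond to C2. C2, C4 and C9 carry one hydrogen each, and C4 stands in a drawn double bond to C9. The remaining ring bonds are redrawn in the same step: C8-C2 drops to a single bond, C4-C9 drops to a single bond, C3-C8 rises to a double bond, C2-C4 rises to a double bond, and S7-C9 rises to a double bond. The product is an open chain with a thiocarbonyl group at one end, where S7 is now bound to C9 alone, and an alkene carbon, C3, at the other end. Its new middle double bond is cis as drawn.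

The numbers of 37 reactions of our own computing, each, as drawn, a six-electron ring opening of a 2H-thiopyran, in which the bond from sulfur to the saturated ring carbon breaks, to an open-chain thiocarbonyl compound with a cis middle double bond, stand together on a card (a summary in numbers, counted over reactions of one class) of this reaction's class; all of them start from 2,2-dimethyl-2H-thiopyran, a 2,2-dimethyl-2H-thiopyran with one further group at position 3, 4, 5 or 6, or a 2H-thiopyran whose only group stands at position 6. The level is ωB97M-V/def2-TZVP//B3LYP-D3(BJ)/def2-SVP in the gas phase, the energies are electronic, and a barrier counts from the minimum at the reactant end of the path. On the card the middle eight tenths of the barriers run from 30.2 kcal/mol to 32.4 kcal/mol, around a median of 31.6 kcal/mol. With each member left out in turn, the median of the others misses its barrier by 1.2 kcal/mol on the mean and comes within two kcal/mol for 89% of them. Without this reaction in the count the card's median, its estimate, is 31.5 kcal/mol. This reaction's barrier from the calculation itself is 31.9 kcal/mol. The range of eight in ten of the card's barriers has this one inside it. The estimate stands 0.4 kcal/mol too low, which is smaller than the 1.2 kcal/mol that the card errs by on the mean. At the saddle point, S7-C3: between 2.61 Å and 2.70 Å in eight of ten of the card's reactions, 2.65 Å by the card's estimate, 2.64 Å in the calculation.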